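Bonds to make and break in `[CH2:6]=[O+:9][O-:5].Brc1ccc(CCCC[OH:8])cc1>>Brc1ccc(CCCC[O:8][CH2:6][O:9][OH:5])cc1`: C6-O8 and O5-H8 form, and O8-H8 breaks. C6-O9 drops to a single bond. As drawn, from left to right, this step is an addition of the O-H bond of a single water or alcohol molecule across a carbonyl oxide, computed in the gas phase. Partner A is `[CH2:6]=[O+:9][O-:5]`, which bears O5, C6 and O9, and partner B is `[OH:8]CCCCc1ccc(Br)cc1`, which bears H8 and O8.

Now read the structures. C6 carries two hydrogens and is double-bonded to O9. O9 stands in the middle of partner A with the formal plus charge, and O5 stands at the end with the formal minus charge. In partner B, O8 sits at the end of a four-carbon chain. The other end of that chain carries a benzene ring with a bromine atom para to the chain. The product has its atoms strung as O8, C6, O9, O5, H8, with H8 now at the end.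

Open questions for later me: how long are the new bonds at the transition state? Do the two bonds to H8 move as one? Which partner gives electrons? What does each partner pay to get into shape, how high is the barrier, and where does the step end?

Geometry first. The optimised transition state has lengths of 2.06 Å for C6-O8 and 1.56 Å for O5-H8 and 1.04 Å for O8-H8 at the transition state. For reference, the starting alcohol has an O8-H8 distance of 0.98 Å at the reactant end of the path. The product end has a C6-O8 distance of 1.39 Å at the product end of the path and an O5-H8 distance of 0.97 Å.

How far has each bond come? Charges are IAO charges and bond orders are Wiberg bond orders in the IAO basis, at B3LYP-D3(BJ)/def2-SVP. C6-O8 stands at 29% of its change in bond order at the transition state, O5-H8 stands at 15% of its change in bond order, and O8-H8 stands at 14% of its change in bond order. O5-H8 and O8-H8 are about equally far along at the transition state, and along the path O5-H8 and O8-H8 change together. At the transition state, O8-H8 is less advanced than C6-O8. On partner A, the saddle point has C6-O9 with a bond order of 1.47 at the transition state.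

Where does it lie between the two ends? The three forming and breaking bonds have made 19% of their change in bond order on average, and the transition state is early. Along the path the bonds change in one stage.

Which partner gives electrons? On the orbital side, the gap from the HOMO of partner B to the LUMO of partner A at B3LYP-D3(BJ)/def2-SVP, 4.0 eV, is smaller than the gap from the HOMO of partner A to the LUMO of partner B at B3LYP-D3(BJ)/def2-SVP, 6.1 eV. The alcohol oxygen starts with a charge of -0.57 e on O8 at the reactant end of the path and arrives at a charge of -0.47 e on O8 at the transition state. The terminal oxygen of partner A starts with a charge of -0.41 e on O5 at the reactant end of the path and arrives at a charge of -0.48 e on O5 at the transition state.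

Now the energies; the setting, unless another is named: free energy (harmonic, 1 M), ωB97M-V/def2-TZVP//B3LYP-D3(BJ)/def2-SVP, the gas phase, with a barrier measured from the separated molecules. What does it cost to bend each partner into shape? The electronic distortion energy of partner B at B3LYP-D3(BJ)/def2-SVP in the gas phase, 3.8 kcal/mol, is smaller than that of partner A, 11.0 kcal/mol. The two bent partners then have an electronic interaction energy of -25.6 kcal/mol between the two distorted partners at the transition state at B3LYP-D3(BJ)/def2-SVP in the gas phase.

How high is the climb? The calculation gives a 2.8 kcal/mol barrier above the separated molecules, in free energy (harmonic, 1 M) at ωB97M-V/def2-TZVP//B3LYP-D3(BJ)/def2-SVP in the gas phase.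

And where does the step end? It closes with a reaction energy that comes to -43.0 kcal/mol between the separate, relaxed molecules of the two sides, in free energy (harmonic, 1 M) at ωB97M-V/def2-TZVP//B3LYP-D3(BJ)/def2-SVP in the gas phase.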